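What bonds change in the step `COc1ccc(/[N:1]=[C:9](\C)[N-:8][N+:3]#[C:7]C)cc1>>COc1ccc(-[n:1]2[c:7](C)[n:3][n:8][c:9]2C)cc1`, and how high is its barrier?

In the reactant as drawn, C7 carries a methyl group and stands in a triple bond to N3. N3 bears the positive formal charge and its neighbour N8 the negative one. N8 is bonded to C9, which carries the second methyl group and a double bond to N1. N1 carries the aromatic ring with the methoxy group at the position opposite. The step drawn here, read from left to right, is a ring closure of an N-imidoyl nitrile imine to a 4H-1,2,4-triazole. The product holds a five-membered ring. C7-N1 is the one bond that forms, and no bond breaks. Three questions are open. How far has C7-N1 come at the saddle point? What becomes of C7-N3, N8-C9 and C9-N1 meanwhile? Do the two ends of the new bond change their charges on the way there?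

The distance comes first: the calculation has C7-N1 measuring 2.49 Å at the transition state, set against C7-N1 measuring 1.38 Å at the product end of the path. By bond order is meant the Wiberg bond order in the IAO basis, by charge the IAO charge, at B3LYP-D3(BJ)/def2-SVP. C7-N1 stands at 10% of its change in bond order at the transition state. Around the closing ring, the optimised structure has C7-N3 with a bond order of 2.28, N8-C9 with a bond order of 1.19 and C9-N1 with a bond order of 1.64. For the carbon end of the new bond, the computed charges are 0.09 e on C7 at the reactant end of the path and then 0.15 e on C7 at the transition state. The nitrogen end has -0.36 e on N1 at the reactant end of the path and then -0.35 e on N1 at the transition state. Where on the path does this structure lie? The transition state is early, and the path has a single stage.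

Now the energies. Energies are given in free energy (low modes after Grimme, 1 M) at ωB97M-V/def2-TZVP//B3LYP-D3(BJ)/def2-SVP in the gas phase, unless something else is named, and a barrier is counted from the minimum at the reactant end of the path. How high is the climb? The calculation gives a 4.0 kcal/mol barrier in free energy (low modes after Grimme, 1 M) above the minimum at the reactant end of the path at ωB97M-V/def2-TZVP//B3LYP-D3(BJ)/def2-SVP in the gas phase. Where does the step end? It comes out with a reaction energy of -57.5 kcal/mol in free energy (low modes after Grimme, 1 M) between the minima at the two ends of the path at ωB97M-V/def2-TZVP//B3LYP-D3(BJ)/def2-SVP in the gas phase.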